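Start with the groups on the reacting atoms in `CC[C@@:7]1(C2CCC2)[CH2:6][C:3](=O)[O:9]1>>CC[C:7](C1CCC1)=[O:9].O=[C:3]=[CH2:6]`: C7 carries an ethyl group and a cyclobutyl group, C6 is a methylene carbon between C7 and C3, and C3 carries a carbonyl oxygen. As drawn, from left to right, this step is a [2+2] cycloreversion of a beta-lactone to a ketene and a carbonyl compound. What does the reactant look like as a whole? `CC[C@@:7]1(C2CCC2)[CH2:6][C:3](=O)[O:9]1` holds two rings, a four-membered lactone ring and the cyclobutyl ring, and a single bond joins them. O9 is the ring oxygen, bonded to C7 and to C3. C7 is a stereocentre as drawn, with four different neighbours. Which bonds have to go? C6-C7 breaks, and O9-C3 breaks. What do the two fragments become? On one side, C7-O9 rises to a double bond. That gives the ketone `CC[C:7](=[O:9])C1CCC1`, and C7 is no longer a stereocentre. On the other side, C6-C3 rises to a double bond. That gives ketene, `[CH2:6]=[C:3]=O`, in which C3 holds a double bond to each of its two neighbours. A solvent model enters by single points alone, on the geometries optimised in the gas phase; the barriers told here are electronic energies, all at B3LYP-D3(BJ)/def2-SVP; the zero of every barrier is the reactant at its lowest located minimum. This step's barrier is 50.7 kcal/mol in a conductor-like polarizable continuum model of acetonitrile and 51.0 kcal/mol in the SMD (solvation model based on density) continuum model of acetonitrile; that makes a shift of +0.3 kcal/mol. With 167 steps of this class counted, the shifts centre on a median of +0.5 kcal/mol, with eight of ten inside +0.3 kcal/mol to +0.8 kcal/mol; this step, itself counted, lies at the lower edge of that span. Should a further step of the class come up, the estimate of the barrier in the SMD model of acetonitrile is the value in the conductor-like model of acetonitrile plus 0.5 kcal/mol; the margin on that is 0.3 kcal/mol, the farthest that the span runs from its median; the margin takes up the spread of the shift: how near a continuum model comes to a real solvent is another matter; with 0.3 kcal/mol of margin on 0.5 kcal/mol, eight cases of ten share the sign of the shift, while its size runs from +0.3 kcal/mol to +0.8 kcal/mol. On the present step 50.7 kcal/mol plus 0.5 kcal/mol comes out at 51.2 kcal/mol, beside 51.0 kcal/mol computed in the SMD model of acetonitrile, a distance of 0.2 kcal/mol, inside the margin; the barrier in the conductor-like model of acetonitrile, left as it is, lies 0.3 kcal/mol from the value computed in the SMD model of acetonitrile.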